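How does this nitrone add to the fluorinated alkene, and how high is each barrier?

Good question, and the place to begin is the drawing. Here are the two molecules, the dipole `C/[CH:5]=[N+:2](/C)[O-:7]` and the alkene `C[C:4](C(F)(F)F)=[CH2:1]`. On the dipole, C5 carries a methyl group and a hydrogen and is double-bonded to N2. N2 carries a methyl group of its own and a formal positive charge, and O7 is bonded to N2, with a formal negative charge and nothing else attached. On the alkene, C1 is a methylene end with two hydrogens, while C4 carries a methyl group and a trifluoromethyl group.

The dipole offers two ends, C5 and O7, and the alkene offers two ends, C1 and C4. That leaves two pairings. One pairing is `C/[CH:5]=[N+:2](/C)[O-:7].C[C:4](C(F)(F)F)=[CH2:1]>>C[C@H:5]1[N:2](C)[O:7][CH2:1][C@@:4]1(C)C(F)(F)F`. Here C5-C4 forms and O7-C1 forms, with the substituted carbon C4 bonded to carbon. The other pairing is `C/[CH:5]=[N+:2](/C)[O-:7].C[C:4](C(F)(F)F)=[CH2:1]>>C[C@H:5]1[N:2](C)[O:7][C@:4](C)(C(F)(F)F)[CH2:1]1`. Here C5-C1 forms and O7-C4 forms, with C4 bonded to oxygen. In both pairings C5-N2 drops to a single bond, and so does C4-C1, and the product holds a ring of five atoms. Each pairing comes in an endo and an exo form, and the two products differ in the configuration at C4. That makes four paths: the endo substituted carbon at carbon path, the exo substituted carbon at carbon path, the exo substituted carbon at oxygen path and the endo substituted carbon at oxygen path.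

The forecaster reasoned that C5-C4 would stack a methyl, a methyl and a trifluoromethyl group around one forming bond. The forecaster expected that sending the slender O7 to C4 would avoid this, and that C5 would prefer the exposed methylene C1. The forecaster judged that both paths with the substituted carbon at oxygen should lie below both paths with it at carbon. The forecaster thought that the exo path would be easier than the endo path in each pairing, since the trifluoromethyl group should be larger than the methyl group. The forecaster expected that the regiochemical split would outweigh the endo and exo split. The forecaster reasoned that the barriers would rise in the order exo at oxygen, endo at oxygen, exo at carbon and endo at carbon.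

For the energies, unless something else is named, barriers are counted from the separated molecules and given in electronic energy, in the gas phase, at ωB97M-V/def2-TZVP//B3LYP-D3(BJ)/def2-SVP. On the four barriers, the blind forecast that the barriers would rise in the order the exo substituted carbon at oxygen path, the endo substituted carbon at oxygen path, the exo substituted carbon at carbon path and the endo substituted carbon at carbon path holds as far as the calculation tells them apart: in rising order of the barrier in electronic energy above the separated molecules at ωB97M-V/def2-TZVP//B3LYP-D3(BJ)/def2-SVP in the gas phase: the exo substituted carbon at oxygen path, 13.2 kcal/mol; the endo substituted carbon at oxygen path, 14.6 kcal/mol, and the exo substituted carbon at carbon path, 15.5 kcal/mol, about the same; the endo substituted carbon at carbon path, 17.4 kcal/mol.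

Now follow each path to its saddle point. Bond orders are Wiberg bond orders in the IAO basis, at B3LYP-D3(BJ)/def2-SVP.

Start with the carbon pairing, where the optimised structure shows lengths of 2.25 Å for C5-C4 and 2.00 Å for O7-C1 at the transition state of the endo substituted carbon at carbon path. C5-C4 has made 39% of its change in bond order, and O7-C1 has made 44% of its change in bond order. The transition state of the endo substituted carbon at carbon path is central.

Its exo partner shows lengths of 2.27 Å for C5-C4 and 1.97 Å for O7-C1 at the transition state of the exo substituted carbon at carbon path. C5-C4 has made 38% of its change in bond order, and O7-C1 has made 45% of its change in bond order. The transition state of the exo substituted carbon at carbon path is central.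

In the oxygen pairing, the computed saddle point has lengths of 2.14 Å for C5-C1 and 2.15 Å for O7-C4 at the transition state of the exo substituted carbon at oxygen path. C5-C1 has made 43% of its change in bond order, and O7-C4 has made 32% of its change in bond order. The transition state of the exo substituted carbon at oxygen path is early.

Its endo partner has lengths of 2.16 Å for C5-C1 and 2.14 Å for O7-C4 at the transition state of the endo substituted carbon at oxygen path. C5-C1 has made 42% of its change in bond order, and O7-C4 has made 33% of its change in bond order. The transition state of the endo substituted carbon at oxygen path is early.

Now put the two oxygen paths side by side. The exo substituted carbon at oxygen path is favoured over the endo substituted carbon at oxygen path, of the paths computed, and the barrier in electronic energy above the separated molecules at ωB97M-V/def2-TZVP//B3LYP-D3(BJ)/def2-SVP in the gas phase of the endo substituted carbon at oxygen path lies 1.4 kcal/mol above that of the exo substituted carbon at oxygen path.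

That leaves the product side, where in rising order of the reaction energy in electronic energy between the separate, relaxed molecules of the two sides at ωB97M-V/def2-TZVP//B3LYP-D3(BJ)/def2-SVP in the gas phase: the endo substituted carbon at oxygen path, -35.3 kcal/mol; the exo substituted carbon at oxygen path, -32.9 kcal/mol; the exo substituted carbon at carbon path, -30.0 kcal/mol, and the endo substituted carbon at carbon path, -29.2 kcal/mol, about the same.

Does the reaction energy go along with the barrier here?

Among the four paths, in three of the four pairs that differ in both, the lower barrier in electronic energy above the separated molecules at ωB97M-V/def2-TZVP//B3LYP-D3(BJ)/def2-SVP in the gas phase goes with the lower reaction energy between the separate, relaxed molecules of the two sides, in the other one with the higher; in one further pair the barrier differs though the reaction energy does not. The calculated paths are named endo and exo by the alkene's methyl group. The more usual naming goes by its trifluoromethyl group, and swaps the two words. So wherever the forecast reasons from that group, its exo is the path called endo in the results, and its endo the path called exo, and the verdicts on it should be read with that swap.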